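Look at this drawing the way the forecaster did: `[C@H]1(OCc2ccccc2)[C@H]([N:4](COC1)CC(C)C)c1ccc(cc1)C.[CH3:3][Br:8]>>Cc1ccc([C@@H]2[C@H](OCc3ccccc3)COC[N@@+:4]2(CC(C)C)[CH3:3])cc1.[Br-:8]`. What came to mind at once? The forecaster thought of N4 attacking C3 from behind, and it pictured bromide leaving on the opposite side along a nearly straight line.

As drawn, the step is a substitution of halide by a tertiary amine.

What should such a step cost? The forecaster reasoned that two neutral molecules would become an ion pair, and it argued that this separation of charge would cost energy.

What about N4 itself? The forecaster reasoned that alkyl donation should make N4 electron rich. It thought that the neighbouring ring oxygen would draw on that lone pair and reduce its nucleophilicity somewhat. The isobutyl group and the carbon bearing the tolyl ring should hinder approach, although the bromomethane would be the smallest electrophile possible.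

And what pulls the other way? The forecaster argued that the large substrate with its aromatic rings would attract the bromomethane and steady the developing dipole. It reasoned that this attraction would directly reduce the barrier. The forecaster inferred a single value for the barrier from these opposing pulls.

What shape should the transition state have? The forecaster pictured it as late, since much bond making and breaking would be needed before the developing charges paid off. It expected the carbon-bromine bond to be strongly stretched. It expected the bond from N4 to C3 to be fairly short, though slightly longer than for an unhindered nucleophile.

Now to the calculation: barriers start from the isolated molecules, in gas-phase electronic energy, except where stated. The source of geometries and energies is OrbMol v2 (a neural network potential).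

How high is the climb? The computation gives a 21.5 kcal/mol barrier. The blind guess of 18.0 kcal/mol for the barrier was 3.5 kcal/mol too low. The barrier belongs to one starting conformer.

How far has each bond changed at the transition state? Bond orders (Wiberg) and charges were computed with GFN2-xTB. You find an N4-C3 bond order of 0.34 at the transition state beside a C3-Br8 bond order of 0.60.

Now you can turn to the lengths, and take the bond that breaks. Compare the two pictures: C3-Br8 at 1.94 Å at the reactant end and C3-Br8 at 2.44 Å in the transition state. The forecast of 2.45 Å for C3-Br8 lay 0.01 Å too long.

What of the bond that forms? The product has N4-C3 at 1.50 Å at the end of the path, and the saddle point has N4-C3 measuring 1.99 Å at the transition state. The forecast of 2.10 Å for N4-C3 lay 0.11 Å too long. The potential mimics ωB97M-V with def2-TZVPD.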